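In `Fc1c(F)c(F)c([C:2](=[CH:8]/[CH:1]=[CH2:5])/[CH:6]=[CH:9]\[CH3:4])c(F)c1F>>Fc1c(F)c(F)c([C:2](/[CH:8]=[CH:1]\[CH3:5])=[CH:6]/[CH:9]=[CH2:4])c(F)c1F`, H4-C5 forms and H4-C4 breaks. The step drawn here, read from left to right, is a [1,7]-sigmatropic hydrogen shift.

The reactant is an open chain of seven carbons, C4, C9, C6, C2, C8, C1 and C5 in that order, with a pentafluorophenyl ring on C2, the fourth carbon from either end. Three double bonds stand along this chain: C9-C6, C2-C8 and C1-C5. The two ends of the chain differ. C4 is a methyl end, carrying H4 and two other hydrogens; C5 is a methylene end, carrying two hydrogens. C9, C6, C8 and C1 carry one hydrogen each, and C2 carries none. The ring holds five fluorines, and none of its bonds changes. On C9-C6, C2 and C4 stand cis; on C2-C8, C6 and C1 stand cis.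

H4 has to leave C4 and reach C5, at the far end of the chain: H4-C4 breaks and H4-C5 forms. The chain between them has to reorganise in the same step. C4-C9, C6-C2 and C8-C1 each rise to a double bond, and C9-C6, C2-C8 and C1-C5 each drop to a single bond.

In the product, C5 is the methyl end, with the former H4 on it, and C4 is a methylene end. C2 still bears the pentafluorophenyl ring. Read without its labels, the product has the same SMILES as the reactant: the compound turns into itself, with the roles of the two chain ends swapped.

Electronic energies in the gas phase, barriers from the reactant at its lowest located minimum; both levels on geometries from B3LYP-D3(BJ)/def2-SVP. At B3LYP/def2-SVP this step's barrier is 22.0 kcal/mol, at B3LYP-D3(BJ)/def2-SVP 21.3 kcal/mol: a move by -0.7 kcal/mol. In its class, 210 steps computed alike, the same change comes to -2.5 kcal/mol in the median and to between -4.8 kcal/mol and -1.0 kcal/mol in eight of ten: this step lies over the upper end of that span. A next step of this class computed alike: its barrier at B3LYP/def2-SVP plus the class's median, give or take 2.3 kcal/mol, is what to expect at B3LYP-D3(BJ)/def2-SVP: it held in eight of ten or more of these steps. For this step too the sum came within the allowance: 19.5 kcal/mol, 1.8 kcal/mol from its barrier at B3LYP-D3(BJ)/def2-SVP; the allowance is the longer of the span's two sides, so a step beyond the span's nearer end can still lie within the allowance; without the median added the miss is 0.7 kcal/mol; this step is one of the 210 steps counted.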